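`CCC[C:4]1=[C:5](C(F)(F)F)[C@H:2]2CC[C@@H:1]1[C:9]2=[O:7]>>CCC[C:4]1=[CH:1]CC[CH:2]=[C:5]1C(F)(F)F.[C-:9]#[O+:7]`

`CCO[C:4]1=[C:5](C(F)(F)F)[C@@H:2]2CC[C@H:1]1[C:9]2=[O:7]>>CCO[C:4]1=[CH:1]CC[CH:2]=[C:5]1C(F)(F)F.[C-:9]#[O+:7]`

One class holds both reactions shown: taken from left to right as drawn, either one is a cheletropic loss of carbon monoxide from a cyclic ketone to a diene.

The propyl member and the ethoxy member share one skeleton and one set of bond changes. On the left of each arrow stands a single bicyclic ketone; on the right stand two molecules, a diene in a six-membered ring and carbon monoxide. In the ketone, the bridgehead carbons C1 and C2 are tied by three bridges: C9 carrying its oxygen O7, a pair of methylene groups, and the pair C4 and C5, joined by a double bond, with a trifluoromethyl group on C5.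

Two bonds are gone on the right: C1-C9 breaks and C2-C9 breaks. C9 and O7 stand there as carbon monoxide, with a triple bond in place of the ketone's double bond and formal charges on both atoms, minus on C9 and plus on O7. The remaining ring has two double bonds that the ketone lacks: C4-C1 rises to a double bond and C2-C5 rises to a double bond. C5-C4 drops to a single bond.

The one change from member to member is the group on C4: a propyl group, bonded through carbon, in the propyl member, and an ethoxy group, bonded through oxygen, in the ethoxy member. On both sides that group stands directly on an atom whose bonds change, and C4 is bonded to C1 and to C5 on both sides.

Either member's reaction energy is a difference between the separate, relaxed molecules of the two sides: right-hand side less left-hand side; the structures of reactants and products were optimised once, in the gas phase, and both media use them; neither the kind of energy nor the level changes: each number is an electronic reaction energy at B3LYP-D3(BJ)/def2-SVP; which member has the lower, that is the more negative, reaction energy is said only for differences above 1.0 kcal/mol.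

Taken in the gas phase, the reaction energy is 12.3 kcal/mol in the propyl member's case and 10.9 kcal/mol in the ethoxy member's; the ethoxy member's reaction energy is the lower of the two, by 1.4 kcal/mol.

In a conductor-like polarizable continuum model of toluene, 13.5 kcal/mol is computed as the reaction energy of the propyl member, 11.4 kcal/mol as that of the ethoxy member; the difference comes to 2.1 kcal/mol, and the lower value belongs to the ethoxy member.

Run the ethoxy member's reaction forwards and the propyl member's backwards, on paper: the energy of that exchange is the ethoxy member's reaction energy less the propyl member's.

On going from the gas phase to the conductor-like model of toluene the reaction energy of the propyl member shifts by +1.2 kcal/mol, the one of the ethoxy member by +0.5 kcal/mol: the difference goes from -1.4 kcal/mol to -2.1 kcal/mol, a change of 0.7 kcal/mol.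

The count for this class covers 320 pairs built from 264 reactions: the median sizes are 1.3 kcal/mol for the shift of a reaction energy and 0.2 kcal/mol for the change of a difference; in eight pairs out of ten the change stays at 0.4 kcal/mol or less; 192 pairs can be ranked in the gas phase, and in the conductor-like model of toluene the ranking is unchanged in 178, reversed in none and lost, as too close, in 14; this pair is part of that count.

On a further pair from this class, no correction is applied: the difference in the gas phase is taken over in the conductor-like model of toluene, and eight times out of ten that misses by 0.4 kcal/mol or less; the lower member stays the lower in 178 of 192 pairs that can be ranked; the 0.2 kcal/mol of a difference compares with 1.3 kcal/mol for a reaction energy on its own: at least double; whether the continuum model is right in itself, these counts do not say.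

In this pair the difference changes by 0.7 kcal/mol, outside the rule's 0.4 kcal/mol; the ethoxy member stays the lower member, in the gas phase and in the conductor-like model of toluene.

How often such an estimate holds was counted on some computed cases of the class; for further cases it may hold less often.

The gas-phase reaction energies are better taken from ωB97M-V/def2-TZVP, which on the same geometries gives +8.9 kcal/mol for the propyl member and +6.1 kcal/mol for the ethoxy member.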